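`C[C@@H]1[C@@H]([Si](C)(C)C)[C@@H:5]2[CH:9]=[N:1][C@H:2]1[N:3]=[N:6]2`

Which bonds have to be made and broken in this step? Find C5-N6 and N3-C2 in the reaction as drawn: `C[C@@H]1[C@@H]([Si](C)(C)C)[C@@H:5]2[CH:9]=[N:1][C@H:2]1[N:3]=[N:6]2>>C[C@@H]1[C@@H]([Si](C)(C)C)[CH:5]=[CH:9][N:1]=[CH:2]1.[N:6]#[N:3]`. As drawn, from left to right, this step is a retro-Diels-Alder loss of dinitrogen from the bridged adduct of an azine and an alkene or allene. On the left you have one molecule, a bicycle with C5 and C2 as its bridgeheads. Three bridges of two atoms each join them: N6-N3, drawn as a nitrogen-nitrogen double bond; N1-C9, drawn as a carbon-nitrogen double bond; and a pair of saturated carbons. What do you have on the right? Two molecules. One is dinitrogen, `[N:6]#[N:3]`, and the other is `C[C@H]1[CH:2]=[N:1][CH:9]=[CH:5][C@@H]1[Si](C)(C)C`, with a ring of six members, one of them nitrogen. Now the bonds. C5-N6 breaks and N3-C2 breaks, and no new bond joins atoms that were apart. N6-N3 rises to a triple bond. C5-C9 rises to a double bond, C2-N1 rises to a double bond, and N1-C9 drops to a single bond. What sits at the reacting atoms? C5, C2 and C9 each carry one hydrogen, and N1 carries none. The trimethylsilyl group stands on the saturated carbon bonded to C5, and the methyl group stands on the saturated carbon bonded to C2. The geometries, the harmonic frequencies and the energies all come from one level, B3LYP-D3(BJ)/def2-SVP in the gas phase; the class is one in which one molecule becomes two; both reaction energies are differences between the separate, relaxed molecules of the two sides, product side less reactant side; free energies are for ideal gases at 298.15 K, each species at 1 atm. In electronic energy the reaction energy is -30.3 kcal/mol, in free energy -45.6 kcal/mol: this step's correction comes to -15.3 kcal/mol. By itself the entropy term is -12.7 kcal/mol: each of the two products has translation and rotation of its own, where the one reactant had a single share; the remaining -2.6 kcal/mol of the correction comes from zero-point energy and thermal enthalpy. For the 8,144 computed steps of whatever class in which one molecule becomes two, the largest with 24 non-hydrogen atoms, the middle one of the corrections is -15.1 kcal/mol; four in five stay between -17.1 kcal/mol and -13.3 kcal/mol; so a step of no known class is estimated by its electronic reaction energy less 15.1 kcal/mol, with 2.0 kcal/mol as the margin. That margin comes from the steps counted, most of which lose a small molecule, and does not hold for every class: many steps that split a molecule take off about 18 kcal/mol. In this one class 538 steps are counted: median correction -15.3 kcal/mol, four fifths of them between -15.8 kcal/mol and -14.9 kcal/mol; the step told here stands inside that range. Knowing the class sharpens the estimate: take 15.3 kcal/mol off the electronic reaction energy of a further step to reach the one in free energy, margin 0.5 kcal/mol, that range's farthest reach from its median; the margins told here describe the correction's spread, not the reaction energy's accuracy. For this step the count of molecules alone leads to -45.4 kcal/mol, the calculation to -45.6 kcal/mol: a gap of 0.2 kcal/mol, inside the count's margin of 2.0 kcal/mol. With the class's median, -30.3 kcal/mol less 15.3 kcal/mol, the estimate for this step, -45.6 kcal/mol, meets the computed value to the tenth; of the two the class's rule lands nearer.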